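`CC(C)(C)O[C:6]1=[C:4](C#N)[C@H:2]2O[C@@H:5]1[CH:9]=[CH:3]2`

The tert-butoxy group stands on C6 through its oxygen, and the cyano group stands on C4; C4 and C6 are the two ends of a carbon-carbon double bond in the reactant `CC(C)(C)O[C:6]1=[C:4](C#N)[C@H:2]2O[C@@H:5]1[CH:9]=[CH:3]2`. C2 and C5, the two bridgehead carbons, each carry one hydrogen and the bridging oxygen. C2 is bonded to C4 and C5 is bonded to C6, so the cyano group stands next to one bridgehead and the tert-butoxy group next to the other. The second double bond of the bicycle joins C3 and C9, each of which bears one hydrogen and no other group; C3 is bonded to C2, and C9 is bonded to C5. The reaction as drawn is `CC(C)(C)O[C:6]1=[C:4](C#N)[C@H:2]2O[C@@H:5]1[CH:9]=[CH:3]2>>CC(C)(C)O[c:6]1[c:4](C#N)[cH:2]o[cH:5]1.[CH:3]#[CH:9]`. As drawn, from left to right, this step is a retro-Diels-Alder loss of an alkyne from a 7-oxanorbornadiene to a furan.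

Two bonds break in this step, C2-C3 and C5-C9: they are the two single bonds that tie the C3-C9 unit to the bridgeheads. No bond forms between atoms that were unbonded in the reactant. The remaining changes are changes of bond order. C2-C4 rises to a double bond and C6-C5 rises to a double bond, while C4-C6 drops to a single bond. C9-C3 rises to a triple bond, and the fragment that departs is acetylene, `[CH:3]#[CH:9]`, which carries its two hydrogens and nothing else. The other product is the furan `CC(C)(C)O[c:6]1[cH:5]o[cH:2][c:4]1C#N`, a five-membered ring. Its ring oxygen is the former bridging oxygen, still bonded to C2 and C5, and each of these two carbons keeps its hydrogen. The tert-butoxy group remains on C6 and the cyano group remains on C4, so these two groups stand on adjacent ring carbons of the furan. The two breaking bonds differ in their surroundings as drawn: C2-C3 ends at the bridgehead next to the cyano-bearing C4, and C5-C9 ends at the bridgehead next to the tert-butoxy-bearing C6.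

How far a bond has come means the share that it has made of its change in Wiberg bond order between the path's two ends; energies are electronic, at B3LYP-D3(BJ)/def2-SVP, in the gas phase, counted from the minimum at the reactant end of the path. The step has a barrier of 43.4 kcal/mol and a reaction energy of +20.2 kcal/mol. The saddle point in numbers: C2-C3 2.15 Å (bond order 0.38) and C5-C9 2.25 Å (bond order 0.34). 63%: so far, on the mean, the two breaking bonds have come at the saddle point; over 181 steps of the class, computed alike, the median is 60%, and the middle eight tenths run from 59% to 63%: this step lies at the upper edge of that span, within a point of its end. Up to a reaction energy of +11.1 kcal/mol, their median, these steps make up the less uphill half, with saddle points at a median of 60%; the other half at 61%: within a point of each other: in this class the two halves do not part; this step is of the more uphill half. Its class beside two others computed alike, in the order of their median reaction energies; each gives that median and the median of how far the bonds have come at the saddle points: a Curtius rearrangement, 205 steps: -47.6 kcal/mol, 34%; a loss of carbon dioxide from a beta-lactone ([2+2] cycloreversion to an alkene), 167 steps: -14.9 kcal/mol, 59%; this step's class, 181 steps: +11.1 kcal/mol, 60%. In this step's class the bonds have come within 3 points of the class's median in eight of ten or more of the steps: so much to allow for on a next step of the class. At the more reliable ωB97M-V/def2-TZVP the median reaction energy for the Curtius rearrangement would be about -56 kcal/mol in place of -47.6 kcal/mol.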